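The bonds to be made and broken can be read from the named atoms of this reaction: `COC(=O)c1ccc([C:7]2=[CH:3][CH2:1]O[CH2:4]2)cc1>>COC(=O)c1ccc(-[c:7]2[cH:3][cH:1]o[cH:4]2)cc1.[H][H]`. As drawn, from left to right, this step is a loss of dihydrogen from a five-membered ring (a 1,4-elimination across the ring). H1-H4 is the one bond that forms, and H1-C1 and C4-H4 are the two that break.

The starting molecule is a methyl benzoate with a five-membered ring at the para position: the benzene ring bears the ester group at one end and, opposite it, C7. The five-membered ring holds four carbons and one oxygen, and it runs from C7 to C3, to C1, to the oxygen, to C4 and back to C7. As drawn, C7 and C3 share the ring's one carbon-carbon double bond. C7 carries the aryl group and no hydrogen, and C3 carries one hydrogen. C1 and C4 are the two methylene carbons, one on each side of the ring oxygen. C1 is joined to C3 and holds H1 plus a second hydrogen. C4 is joined to C7 and holds H4 plus a second hydrogen. The two hydrogens that leave therefore sit on the two carbons bonded to the oxygen, one on each. The ring oxygen keeps its bonds to C1 and C4, the aryl group stays on C7, and the ester group stays as it is at the opposite end of the benzene ring.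

With H1 taken from C1 and H4 taken from C4, the ring's bonds are redrawn: C1-C3 rises to a double bond, C7-C4 rises to a double bond, and C3-C7 drops to a single bond. What is new in the product is a furan ring; C1 and C4 each now bear one hydrogen, and H1 and H4 leave as dihydrogen.

In this class one molecule passes through the saddle point; level, geometries and harmonic frequencies: B3LYP-D3(BJ)/def2-SVP; an ideal gas, 298.15 K, 1 atm; barriers count from the reactant at its lowest located minimum. Added here are the changes in zero-point energy and thermal enthalpy and the entropy term, which is minus the temperature times the change in entropy. The barrier goes from 51.3 kcal/mol in electronic energy to 47.5 kcal/mol in free energy: by -3.8 kcal/mol. Four in five of 159 counted reactions of the class show a correction from -4.8 kcal/mol to -3.7 kcal/mol, median -4.1 kcal/mol; here it lies inside that range. What to try on a further reaction of the class: take off 4.1 kcal/mol, allow a margin of 0.7 kcal/mol; at least four cases in five stayed inside that. Here: 47.2 kcal/mol with the median correction, 47.5 kcal/mol by the calculation: 0.3 kcal/mol apart, inside the margin.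

How often such an estimate holds was counted on some computed cases of the class; for further cases it may hold less often.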